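What happens to the atoms in this step, and what does its barrier say for a next step of the same class?

In `CC/[N:3]=[C:7](\C)[N:1](COC)[C:2](C)=O>>CC[N:3](/[C:7](C)=[N:1]/COC)[C:2](C)=O`, the reactant carries an ethyl group on N3, a methyl group on C7, and on N1 a methoxymethyl group and an acetyl group, whose carbonyl carbon is C2. The step drawn here, read from left to right, is a 1,3-shift of an acyl group between the two nitrogens of an amidine.

Let us go through the atoms patiently. C7 links the two nitrogens, with a double bond to N3 and a single bond to N1. N1 has three single bonds: to C7, to C2 and to the methylene carbon of the methoxymethyl group. N3 has just two neighbours, C7 and the ethyl carbon. Read along the chain, the reacting atoms run C2, N1, C7, N3. C2 also bears a methyl group and the carbonyl oxygen.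

In the step, C2-N1 breaks and C2-N3 forms. N1-C7 rises to a double bond and C7-N3 drops to a single bond. The product `CC[N:3]([C:2](C)=O)/[C:7](C)=[N:1]/COC` has three single bonds at N3, to the ethyl carbon, C2 and C7, while N1 bears the methoxymethyl group and its new double bond to C7.

On geometries from B3LYP-D3(BJ)/def2-SVP throughout: electronic energies in the gas phase, with barriers from the reactant at its lowest located minimum. This step's barrier reads 31.8 kcal/mol at B3LYP-D3(BJ)/def2-SVP and 33.3 kcal/mol at ωB97M-V/def2-TZVP, a move by +1.5 kcal/mol. The moves of 86 steps computed alike in its class have the median +1.4 kcal/mol; the middle eight tenths reach from +0.6 kcal/mol to +2.0 kcal/mol: this step lies inside that span. The barrier at ωB97M-V/def2-TZVP of a next step computed alike is estimated by its barrier at B3LYP-D3(BJ)/def2-SVP with the class's median added, give or take 0.8 kcal/mol: in the class itself that held for eight of ten or more of the steps. If nothing is added, this step's barrier at B3LYP-D3(BJ)/def2-SVP is 1.5 kcal/mol off the one at ωB97M-V/def2-TZVP; the sum with the median is 33.2 kcal/mol, 0.1 kcal/mol the distance left: within the allowance. This step belongs to the 86 steps counted.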